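How far along its path does the saddle point of this step lie, and where does that stand among steps of its kind?

Let us begin at the reactant end of the path, before any bond has started to change, and take the step from its structures: `C/[CH:4]=[CH:2]/[CH2:3][B:9](C)C>>C[C@H:4]([CH:2]=[CH2:3])[B:9](C)C`.

The step drawn here, read from left to right, is a 1,3-borotropic shift of an allylboron compound.

Go through the reactant atom by atom. Its chain has four carbons: a methyl group, then C4, C2 and C3. C4 and C2 are joined by the double bond, which is drawn trans. C4 carries that methyl group and one hydrogen. C2 carries one hydrogen and no other group. C3 is a methylene carbon with two hydrogens, and it holds the boron atom B9. B9 has three carbon neighbours: C3 and two methyl groups. The three carbons C3, C2 and C4 form the allyl unit, and its two ends differ as drawn: beside boron, C3 bears hydrogens alone, while C4 bears a methyl group.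

Now look at the other end of the path. In the product, B9 is bonded to C4, and C3 is the methylene end of a terminal vinyl group. C4 now bears four different groups: the methyl group, one hydrogen, B9 with its two methyl groups, and C2 of the vinyl group. It is drawn with a defined configuration, so the product has a stereocentre that the reactant lacks. The two methyl groups on B9 appear unchanged on both sides, and no hydrogen changes its carbon. Reactant and product are isomers.

Setting the two drawings side by side gives four bonds to watch. B9-C4 forms. B9-C3 breaks. C3-C2 rises to a double bond. C2-C4 drops to a single bond. So one bond forms and one breaks, and the double bond of the chain moves over by one position. In neither drawing is C2 bonded to B9.

That leaves the question for the path: at the saddle point, how far have B9-C4 and B9-C3 come between these two drawings?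

How far a bond has come means the share that it has made of its change in Wiberg bond order between the path's two ends; energies are electronic, at B3LYP-D3(BJ)/def2-SVP, in the gas phase, counted from the minimum at the reactant end of the path.

The barrier comes to 15.3 kcal/mol, the reaction energy to +3.6 kcal/mol.

At the saddle point B9-C4 measures 1.76 Å (bond order 0.65) and B9-C3 measures 1.92 Å (bond order 0.52).

58%: so far, on the mean, the two forming and breaking bonds have come at the saddle point; over 52 steps of the class, computed alike, the median is 54%, and the middle eight tenths run from 51% to 58%: this step lies at the upper edge of that span, within a point of its end.

These steps split at their median reaction energy, +5.4 kcal/mol: the less uphill half has its saddle points at a median of 53%, the other half at 54%: within a point of each other: in this class the two halves do not part; this step is of the less uphill half.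

Beside two other classes computed alike, from the most downhill on, each with its median reaction energy and the median of how far the bonds have come at its saddle points: an uncatalysed four-centre hydrosilylation of a carbonyl group, 32 steps: -36.1 kcal/mol, 42%; a [2+2] cycloaddition of two ketenes to a 4-alkylidene beta-lactone (the diketene type), 245 steps: -30.7 kcal/mol, 33%; this step's class, 52 steps: +5.4 kcal/mol, 54%.

Within 4 points of the median of this step's class: there lie eight of ten or more of its steps, and so much a next step of the class has to allow for.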